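`COc1ccccc1[N:7]=[N+:2]=[N-:8].C[C:9]#[C:6]Br`

What happens to the barrier of the cycloaddition of an azide to `C[C:9]#[C:6]Br` when the 2-methoxyphenyl group on N7 of `COc1ccccc1[N:7]=[N+:2]=[N-:8]` is exchanged for the tert-butyl group of `CC(C)(C)N=[N+]=[N-]`?

In both reactions the azide chain runs N7, N2, N8, and the alkyne carries a bromine on C6 and a methyl group on C9. The one group that differs stands directly on N7, an atom that gains a bond. The methoxy group of the aryl member sits on the ring carbon next to the one bonded to N7. Two bonds form, N7-C6 and N8-C9, as `COc1ccccc1[N:7]=[N+:2]=[N-:8].C[C:9]#[C:6]Br>>COc1ccccc1-[n:7]1[n:2][n:8][c:9](C)[c:6]1Br` and `CC(C)(C)[N:7]=[N+:2]=[N-:8].C[C:9]#[C:6]Br>>CC(C)(C)[n:7]1[n:2][n:8][c:9](C)[c:6]1Br` draw them. In each product the group on N7 and the bromine on C6 stand on neighbouring ring atoms.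

The forecaster reasoned that an aryl group would conjugate with the azide and lower the acceptor level of the dipole. The forecaster argued that the alkyne with its bromine should respond to that lowered level. The tert-butyl group should offer no such conjugation. Its three methyl groups should also press against the bromine on C6 in the transition state. The forecaster thought that a flat aryl ring could avoid that contact. Both effects should point the same way. The forecaster concluded that the 2-methoxyphenyl azide would have the lower barrier and that the gap would come from lost conjugation and from that contact.

The level is ωB97M-V/def2-TZVP//B3LYP-D3(BJ)/def2-SVP in the gas phase and the energies are given in electronic energy, unless something else is named; a barrier is counted from the separated molecules. As for the order of the two barriers, the blind forecast that the 2-methoxyphenyl member would have the lower barrier holds: the barrier in electronic energy above the separated molecules at ωB97M-V/def2-TZVP//B3LYP-D3(BJ)/def2-SVP in the gas phase for the tert-butyl member, 22.1 kcal/mol, is higher than that for the 2-methoxyphenyl member, 19.6 kcal/mol. The barrier in electronic energy above the separated molecules at ωB97M-V/def2-TZVP//B3LYP-D3(BJ)/def2-SVP in the gas phase of the 2-methoxyphenyl member lies 2.5 kcal/mol below that of the tert-butyl member. The blind forecast of 3.0 kcal/mol for the gap by which the 2-methoxyphenyl member would lie below the other, both barriers taken in electronic energy above the separated molecules at ωB97M-V/def2-TZVP//B3LYP-D3(BJ)/def2-SVP in the gas phase, came out 0.5 kcal/mol too large, which counts as a hit.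

The next question is what each transition state looks like. The varied group stands on N7. The bonds to ask about are N7-C6 and N8-C9. N8-C9 at the transition state of the 2-methoxyphenyl member, 2.18 Å, is shorter than N7-C6, 2.22 Å. N8-C9 at the transition state of the tert-butyl member, 2.15 Å, is shorter than N7-C6, 2.25 Å. Bond orders are Wiberg bond orders in the IAO basis, at B3LYP-D3(BJ)/def2-SVP. On that scale, at the transition state of the 2-methoxyphenyl member, N8-C9 and N7-C6 are about equally far along. At the transition state of the tert-butyl member, N8-C9 and N7-C6 are about equally far along. Setting the two structures side by side, the two members are about the same in the N7-C6 distance, the N8-C9 distance, the share of its change in bond order that N7-C6 has made and the share of its change in bond order that N8-C9 has made, all at the transition state. Along the path, the transition state is early in both members.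

The step ends in the rings of `COc1ccccc1-n1nnc(C)c1Br` and `Cc1nnn(C(C)(C)C)c1Br`, and for these the reaction energy in electronic energy between the separate, relaxed molecules of the two sides at ωB97M-V/def2-TZVP//B3LYP-D3(BJ)/def2-SVP in the gas phase for the tert-butyl member, -73.9 kcal/mol, and that for the 2-methoxyphenyl member, -74.2 kcal/mol, are about the same. Taken at the level of the geometries, the barrier in electronic energy above the separated molecules at B3LYP-D3(BJ)/def2-SVP in the gas phase for the tert-butyl member, 16.3 kcal/mol, is higher than that for the 2-methoxyphenyl member, 14.7 kcal/mol.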